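Student: What has to happen to the bonds in `CN=[C:8]=[N:4]C1OCCO1.C[C:1](=[O:5])[OH:7]>>C/N=[C:8](/[NH:4]C1OCCO1)[O:5][C:1](C)=[O:7]`, and what is each molecule on the two sides?

Tutor: Two bonds have to be made, N4-H7 and C8-O5, and one has to be broken, O7-H7. As drawn, from left to right, this step is an addition of a carboxylic acid to a carbodiimide over a ring of six, giving the O-acylisourea. The left side holds two molecules. The carbodiimide `CN=[C:8]=[N:4]C1OCCO1` has its central carbon at C8, joined by a double bond to N4, the nitrogen that bears the ring. That ring is saturated and has five atoms, two of them oxygen, and it is attached through the carbon between the two oxygens. The other nitrogen on C8 carries a methyl group. The partner `C[C:1](=[O:5])[OH:7]` is acetic acid: C1 carries a methyl group, O5 is its carbonyl oxygen, and O7 is its hydroxyl oxygen, which holds H7. The right side holds one molecule, the O-acylisourea `C/N=[C:8](/[NH:4]C1OCCO1)[O:5][C:1](C)=[O:7]`, in which O5 links C8 and C1. On this side N4-C8 drops to a single bond. O5-C1 drops to a single bond as well. C1-O7 rises to a double bond, and O7 is the carbonyl oxygen of the product. Throughout this class two molecules become one; the level is B3LYP-D3(BJ)/def2-SVP in the gas phase, for geometries and harmonic frequencies too; for both reaction energies the reactant side's energy is taken off the product side's: a difference between the separate, relaxed molecules of the two sides. This step's reaction energy: -19.9 kcal/mol in electronic energy, -17.5 kcal/mol with zero-point energy; the correction is +2.4 kcal/mol. Zero-point energy is what vibrations hold even at absolute zero; where two molecules join, part of their translation and rotation turns into new vibrations, which add to the product side's zero-point energy. Across all classes, over 22,029 computed steps in which two molecules become one (none larger than 28 non-hydrogen atoms), the corrections have their median at +4.5 kcal/mol; +3.4 kcal/mol to +5.6 kcal/mol holds four in five; where no class is known, add 4.5 kcal/mol to the electronic reaction energy and keep a margin of 1.1 kcal/mol. That margin comes from the classes counted, most of them cycloadditions, and holds less often outside them. Within the class, over 49 counted steps, the correction has its median at +2.6 kcal/mol; +2.4 kcal/mol to +2.9 kcal/mol holds four of five; the step told here stands at the lower end of that range. For a further step of the class: add 2.6 kcal/mol to its electronic reaction energy to obtain the one with zero-point energy; margin 0.3 kcal/mol, as far as that range reaches from the median; such a margin covers the correction alone and says nothing of how accurate either reaction energy is. The coarser rule, worked on this step, gives -15.4 kcal/mol where the calculation has -17.5 kcal/mol: 2.1 kcal/mol apart, outside the coarser rule's margin of 1.1 kcal/mol. With the class known, -19.9 kcal/mol plus 2.6 kcal/mol comes to -17.3 kcal/mol, which leaves 0.2 kcal/mol to the computed -17.5 kcal/mol, inside the class's margin of 0.3 kcal/mol; here the class's rule comes nearer.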